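`C=N[C@@H:6]1[CH-:8][N+:2]1=[CH2:3]`

The bonds to deal with are C6-N2 and C6-C8, in `C=N[C@@H:6]1[CH-:8][N+:2]1=[CH2:3]>>C=N/[CH:6]=[CH:8]\[N:2]=[CH2:3]`. The steps of one class all share one pattern of changing bonds between the same elements; in this step a carbon-nitrogen bond breaks and a carbon-carbon single bond becomes a double bond; the members are steps that start from one molecule, taken from a public data set and computed anew. In the steps of one class the same bonds change and the same ones share an atom; the members have at most 10 non-hydrogen atoms.

The starting molecule is built on a three-membered ring of C6, C8 and N2. Two of the ring atoms carry formal charges: C8 has the minus charge and one hydrogen, and N2 has the plus charge. Outside the ring, N2 also holds a double bond to the methylene carbon C3. C6, the third ring member, is a stereocentre drawn with one hydrogen and an unlabelled nitrogen, and that nitrogen is doubly bonded to a methylene group of its own. Both ring bonds at C6 take part in the step: C6-N2 breaks, which opens the ring, and C6-C8 rises to a double bond.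

The product is an open chain of six heavy atoms, with a methylene group at each end, and it has no ring and no formal charge. C6 and C8 now share a double bond, each bears one hydrogen and one nitrogen, and the two nitrogens stand cis across that bond. N2 now bears a single bond to C8 and a double bond to C3.

The two barriers are taken from the minimum at the reactant end of the path; one level serves throughout, B3LYP-D3(BJ)/def2-SVP in the gas phase, for geometries and harmonic frequencies too; in this class one molecule passes through the saddle point. Zero-point energy is what a molecule's vibrations keep at absolute zero; a barrier takes in its change from starting point to saddle point. The electronic barrier of this step, 7.1 kcal/mol, becomes 6.0 kcal/mol with zero-point energy: the correction amounts to -1.1 kcal/mol. Among 74 steps of this class the correction runs from -1.4 kcal/mol to -0.7 kcal/mol in four cases of five, with -1.1 kcal/mol as its median; the step told here lies inside that range. With only the electronic barrier of a further step in hand: take off 1.1 kcal/mol, keep 0.4 kcal/mol as margin; at least four of five counted steps lay inside. 7.1 kcal/mol less 1.1 kcal/mol leaves 6.0 kcal/mol; computed: 6.0 kcal/mol; the gap, 0.0 kcal/mol, lies inside the margin.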